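The reactant side holds one molecule, two three-membered cyclic ethers joined ring carbon to ring carbon: one bears two methyl groups on one carbon, the other a methyl group and a methylene member.

`C[C:7]1(C)O[CH:5]1[C:6]1(C)[O:4][CH2:1]1>>C[C:7]1(C)O[CH:5]=[C:6]1C.[O:4]=[CH2:1]`

On the product side stand a four-membered unsaturated cyclic ether and formaldehyde. C6-C7 forms, while C7-C5, C6-C1 and C6-O4 break. In the calculation, the product end of the path is one complex in which the product molecules lie side by side.

In e, and in the order reactant end of the path, transition state, product end, the labelled atoms bear these IAO charges, at B3LYP-D3(BJ)/def2-SVP: C7 0.22, 0.31, 0.25; C5 0.05, 0.12, 0.05; C6 0.20, 0.03, -0.09; C1 -0.07, 0.06, 0.15; O4 -0.41, -0.59, -0.36. O4 is the ring oxygen of the methylene-bearing ether and ends as the carbonyl oxygen of formaldehyde; O4 is more negative at the transition state than at either end of the path: by 0.18 e than at the reactant end, by 0.23 e than at the product end. C1 is the methylene carbon bonded to that oxygen, the carbon of the departing formaldehyde, and among the labelled atoms C1 has become more positive by 0.13 e on the way to the transition state, more than any other.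

Bond by bond, the Wiberg order (IAO basis, at B3LYP-D3(BJ)/def2-SVP) at the reactant end of the path, the transition state, the product end: C6-C7 0.01, 0.40, 0.96; C7-C5 0.96, 0.41, 0.02; C6-C1 0.98, 0.82, 0.02; C6-O4 0.91, 0.26, 0.01; C6-C5 0.97, 1.25, 1.75; C1-O4 0.95, 1.24, 1.97. C6-O4 and C6-C1 are the two ring bonds that tie the formaldehyde unit to the methyl-bearing quaternary carbon, and at the transition state C6-O4, which breaks, has gone through 73% of its change in bond order, the most among the bonds that form or break, and C6-C1, which breaks, through 17%, the least. The synchronicity at the transition state is 0.74: it is counted only over the bonds that form or break (C6-C7, C7-C5, C6-C1 and C6-O4), not over those that only change their order, and 1 would mean that all of them have gone through the same share of their change in bond order. Added up over the changing bonds that end at one atom, the Wiberg orders at the reactant end of the path, at the transition state and at the product end come to: O4 (C6-O4 and C1-O4): 1.86, 1.50, 1.98, lowest at the transition state; C1 (C6-C1 and C1-O4): 1.93, 2.06, 1.99, at the transition state neither lowest nor highest by as much as 0.10. Where a labelled atom with two or more changing bonds is more negative at the transition state than at either end of the path, the sum of these bonds' orders is lowest at the transition state, by 0.10 or more against both ends, in 95 of every 100 such atoms in the steps computed for this set as this one was, neither lowest nor highest by that much in 5, and highest in 0; O4 belongs to the 95 with the lowest sum at the transition state. For this step, which expels formaldehyde and turns the dimethyl-substituted three-membered ether into a four-membered one, the computed path has a barrier of 78.3 kcal/mol in electronic energy above the minimum at the reactant end of the path at ωB97M-V/def2-TZVP//B3LYP-D3(BJ)/def2-SVP in the gas phase.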